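`COC[NH+:3](COC)[BH3-:4].C[CH:7]=[O:1]`

Two methoxymethyl groups sit on N3 of the amine borane `COC[NH+:3](COC)[BH3-:4]`, each joined through its methylene carbon, which in turn bears the ether oxygen. Beside them, N3 bears H3 and B4, and B4 bears H4 and two other hydrogens. As drawn, N3 carries a formal positive charge and B4 a formal negative charge. The second molecule is acetaldehyde, `C[CH:7]=[O:1]`: C7 bears a methyl group and one hydrogen and is doubly bonded to O1, which bears nothing else. The whole step is drawn as `COC[NH+:3](COC)[BH3-:4].C[CH:7]=[O:1]>>COC[N:3](COC)[BH2:4].C[CH2:7][OH:1]`. As drawn, from left to right, this step is a transfer of two hydrogens from an amine borane to a carbonyl group.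

Each of the two transferred hydrogens starts on its own atom of the amine borane and ends on its own atom of the carbonyl group. Two bonds break: H3-N3 and B4-H4. Two bonds form: H3-O1 and H4-C7. The hydrogen on nitrogen thus passes to oxygen, and the hydrogen on boron passes to carbon. C7-O1 drops to a single bond. B4 and N3 remain bonded to one another. The methoxymethyl groups, the methyl group on C7 and the two other hydrogens on B4 stay attached as drawn, and no bond within those groups changes. The aminoborane `COC[N:3](COC)[BH2:4]` has no formal charges: N3 now bears B4 and the two methoxymethyl groups, and B4 bears two hydrogens. In ethanol, `C[CH2:7][OH:1]`, C7 now bears the former H4 and O1 bears the former H3.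

On geometries from B3LYP-D3(BJ)/def2-SVP throughout: electronic energies in the gas phase, with barriers from the complex of the two partners. From the separated molecules this step's barrier at B3LYP-D3(BJ)/def2-SVP reads -1.7 kcal/mol: the minus sign means that the saddle point lies below them; they first bind to a complex 12.3 kcal/mol below them, and from that complex the barriers here are counted. Keep basis-set superposition in mind: with a double-zeta basis, partners that sit close use each other's basis functions, so the complex and the saddle point both come out a few kcal/mol too low relative to the separated molecules. 10.6 kcal/mol at B3LYP-D3(BJ)/def2-SVP, 15.5 kcal/mol at ωB97M-V/def2-TZVP: this step's barrier moves by +4.9 kcal/mol between the two. For that change the class's median is +3.4 kcal/mol over 155 steps computed alike; eight of ten lie between +2.4 kcal/mol and +4.3 kcal/mol; this step lies over the upper end of that span. The barrier at B3LYP-D3(BJ)/def2-SVP with the class's median added came within 1.0 kcal/mol of the barrier at ωB97M-V/def2-TZVP in eight of ten or more of these steps: allow for as much on a next step of the class. For this step the sum did not come within the allowance: 14.0 kcal/mol, 1.5 kcal/mol from its barrier at ωB97M-V/def2-TZVP; taken as it is, the barrier at B3LYP-D3(BJ)/def2-SVP misses that at ωB97M-V/def2-TZVP by 4.9 kcal/mol; this step is one of the 155 steps counted.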